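Take `C=[C:5]=[O:8].O=[C:2]=[CH:4]Cl>>C=[C:5]1[O:8][C:2](=O)[C@H:4]1Cl`: the new bonds to make are C4-C5 and C2-O8, and C4-C2 and C5-O8 each drop to a single bond. Nothing drawn as a single bond has to break, so the whole change in the old bonding sits in two double bonds, one in each molecule.

Now the starting materials. Ketene, `C=[C:5]=[O:8]`, is a methylene carbon joined by a double bond to C5, and C5 carries a second double bond to O8. Chloroketene, `O=[C:2]=[CH:4]Cl`, has an oxygen doubly bonded to C2, and C2 doubly bonded to C4, which carries one hydrogen and the chlorine. Each molecule therefore has a carbon with two double bonds, C5 in one and C2 in the other.

In the product, `C=[C:5]1[O:8][C:2](=O)[C@H:4]1Cl`, the four labelled atoms are tied into a four-membered ring, running C5, O8, C2, C4 and back to C5. Each molecule gives the ring two atoms: C5 and O8 from ketene, C2 and C4 from chloroketene.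

Walk round that ring atom by atom. C5 keeps its double bond to the methylene carbon, now outside the ring, and has single bonds to O8 and C4. O8 was a terminal oxygen and is now the ring oxygen, with single bonds to C5 and C2. C2 keeps its double bond to the other oxygen and has single bonds to O8 and C4. That carbonyl and the ring oxygen beside it make the ring a lactone. C4 has single bonds to C2 and C5 and still carries its hydrogen and chlorine. That carbon now bears four different groups, and the product is drawn with one configuration there.

How high is the barrier to joining them?

Energies are electronic, at B3LYP-D3(BJ)/def2-SVP; the barrier is counted from the complex of the two partners; each number in a solvent rests on single points at the gas-phase geometries and is set against the gas phase; 0.5 kcal/mol or less counts as about the same. For joining these two molecules the calculation finds a barrier of 21.7 kcal/mol in the gas phase. In acetonitrile the conductor-like model lowers the barrier by 3.0 kcal/mol and SMD lowers it by 3.3 kcal/mol. In toluene the conductor-like model lowers the barrier by 1.6 kcal/mol and SMD lowers it by 1.8 kcal/mol. In the conductor-like model the barrier comes out 1.4 kcal/mol lower in acetonitrile than in toluene. By charge is meant the IAO charge. As drawn, the labelled atoms are C2 and C5, the carbons with two double bonds in the starting molecules, C4, the carbon bearing chlorine, and O8, the ketene oxygen; at them C4-C5 and C2-O8 form, and C4-C2 and C5-O8 drop to single bonds. At the transition state the labelled atoms bear about as much charge, signs aside, as at the reactant end of the path. In every 100 steps computed alike whose labelled atoms bear about as much charge, signs aside, at the transition state, acetonitrile in the conductor-like model lowers the barrier in 51, raises it in 16 and leaves it about the same in 33: this step belongs to the 51 with the lower barrier; in SMD acetonitrile lowers this step's barrier.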